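The reactant `N/[C:8](O)=[CH:3]/[CH:9]=O` is a chain of three carbons. C8 bears an amino group and a hydroxyl group and is drawn with a double bond to C3. C3 carries one hydrogen and is joined by a single bond to C9, the carbon of the aldehyde group, which holds the hydrogen H9. In the product `N[CH:8](O)[CH:3]=[C:9]=O` that hydrogen stands on C8, now a saturated carbon that keeps its amino and hydroxyl groups, and C9 is the central carbon of a ketene unit. With labels the step reads `N/[C:8](O)=[CH:3]/[CH:9]=O>>N[CH:8](O)[CH:3]=[C:9]=O`. C9-H9 breaks. C8-H9 forms. C8-C3 drops to a single bond. C9-C3 rises to a double bond. The reacting atoms H9, C9, C3 and C8 close a ring of four atoms at the transition state.

What would one expect from these structures alone? The forecaster reasoned that nothing beyond the hydrogen transfer and the sliding double bond is needed, so the path should pass through a single transition state in one continuous motion. It reasoned that a hydrogen bridging two carbons across one intervening carbon could not keep good overlap with both ends at once. The forecaster argued that the amino and hydroxyl groups would stabilise the conjugated reactant, while in the product they would sit on a saturated carbon beside a ketene, which it judged to be the costlier arrangement. From this it expected a reaction that runs upward in energy, with a very high barrier and a late transition state. The forecaster thought that the old bond to H9 would have to weaken before the hydrogen could reach C8, so that C9-H9 should change ahead of C8-H9.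

Now the path itself, followed from the reactant end to the product end. Two conventions apply throughout: what follows is electronic energy at B3LYP-D3(BJ)/def2-SVP in the gas phase wherever nothing else is named, with each barrier counted from the minimum at the reactant end of the path, and bond orders are Wiberg bond orders in the IAO basis. The place to look is the top of the profile, where H9 stands between its two carbons: at 49% of the stretch of the path in which the bonds change the electronic energy at B3LYP-D3(BJ)/def2-SVP in the gas phase is 56.0 kcal/mol above the minimum at the reactant end of the path, with C8-H9 at 1.55 Å (bond order 0.39), C9-H9 at 1.49 Å (0.40). The climb to this point comes out as a 56.0 kcal/mol barrier in electronic energy above the minimum at the reactant end of the path at B3LYP-D3(BJ)/def2-SVP in the gas phase. A single-point energy on the same geometries yields a 56.6 kcal/mol barrier in electronic energy above the minimum at the reactant end of the path at ωB97M-V/def2-TZVP//B3LYP-D3(BJ)/def2-SVP in the gas phase. On the height of the climb, the blind forecast of 68.0 kcal/mol for the barrier in electronic energy above the minimum at the reactant end of the path at B3LYP-D3(BJ)/def2-SVP in the gas phase came out 12.0 kcal/mol too high. As for where the saddle point lies among the bond changes, the blind forecast that the transition state would be late does not hold: judged by how far the bond changes have come, the transition state is central.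

What remains to be seen is where H9 stands close to the product end of the stretch. There the computed path shows that at 94% of the stretch of the path in which the bonds change the electronic energy at B3LYP-D3(BJ)/def2-SVP in the gas phase is 38.8 kcal/mol above the minimum at the reactant end of the path, with C8-H9 at 1.15 Å (bond order 0.84), C9-H9 at 1.92 Å (0.04). The blind forecast that the path would run in one stage holds: the path has a single stage. The sequence of the two bonds to H9: the forecast that C9-H9 would change before C8-H9 along the path stays open: the calculation does not settle it.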